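Take the step `N[O:3][CH3:6].C/[CH:9]=[CH:7]\N>>C[CH:9]([CH:7](N)[O:3]N)[CH3:6]`, and start with what you can read off its structures: what sits on the reacting atoms? In `[CH3:6][O:3]N`, O3 carries an amino group and the methyl carbon C6. In `C/[CH:9]=[CH:7]\N`, C7 and C9 share the double bond; C7 carries an amino group and one hydrogen, while C9 carries a methyl group and one hydrogen. This step is classed by the bonds that change in it: a carbon-carbon bond forms, a carbon-oxygen bond forms, a carbon-oxygen bond breaks and a carbon-carbon double bond becomes a single bond; the other members are steps that start from two molecules, taken from a public data set and computed anew, that share this pattern. For the class it counts which bonds change and which of them share an atom, nothing else in the molecules; no member has more than 10 non-hydrogen atoms.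

Now put labels on those changes. Which carbon-carbon bond is the new one? C6-C9 forms, joining the methyl carbon of the methoxy group to the alkene carbon that carries the methyl group. Which carbon-oxygen bond is new? O3-C7 forms, joining the oxygen to the alkene carbon that carries the amino group. And which one is lost? C6-O3 breaks, parting the methyl carbon from its oxygen. C7-C9 drops to a single bond. What do these four bonds trace out at the saddle point? The reacting atoms O3, C6, C9 and C7 form a ring of four atoms there. What is new in the product `C[CH:9]([CH3:6])[CH:7](N)[O:3]N`? C9 now bears two methyl groups, one of them C6, along with one hydrogen and C7. C7 now bears O3 beside its amino group and its hydrogen, and O3 links C7 to the nitrogen that it carried from the start.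

In this class two molecules meet at the saddle point; level, geometries and harmonic frequencies: B3LYP-D3(BJ)/def2-SVP; ideal gases, 298.15 K, 1 atm each; barriers count from the separated molecules. From electronic to Gibbs free energy a barrier adds three changes: zero-point energy, thermal enthalpy, and entropy times minus the temperature. This step has an electronic barrier of 66.3 kcal/mol; in free energy it stands at 77.5 kcal/mol: a correction of +11.2 kcal/mol. Two molecules become one unit at the saddle point, so free motion turns into vibration: the entropy term alone comes to +12.5 kcal/mol. 170 of this class's steps give a median correction of +12.6 kcal/mol; their middle four fifths span +9.8 kcal/mol to +14.2 kcal/mol; the step told here lies inside that range. For a further step of the class: its electronic barrier plus 12.6 kcal/mol, margin 2.8 kcal/mol: enough in at least four of five counted steps. Applied here the rule yields 78.9 kcal/mol, the calculation 77.5 kcal/mol; that leaves 1.4 kcal/mol, which is inside the margin. B3LYP-D3(BJ)/def2-SVP puts this step's electronic barrier too low: on the same geometries ωB97M-V/def2-TZVP gives 74.7 kcal/mol.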